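The bonds that have to form in `CC(=O)[N-:6][N+:9](C)=[CH2:3].CCO[C:5]#[CH:4]>>CCO[C:5]1=[CH:4][CH2:3][N:9](C)[N:6]1C(C)=O` are C3-C4 and N6-C5.

The step drawn here, read from left to right, is a 1,3-dipolar cycloaddition of an azomethine imine to an alkyne.

What does the left-hand molecule bring? `[CH2:3]=[N+:9](C)[N-:6]C(C)=O` is an open chain with three reacting atoms in a row: C3, N9 and N6. C3 is a methylene end with two hydrogens, joined by a double bond to N9. N9 carries the formal positive charge and a methyl group, and a single bond joins it to N6. N6 carries the formal negative charge and an acetyl group, bonded through its carbonyl carbon. The two formal charges stand on neighbouring atoms, and the molecule as a whole is neutral.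

What does the right-hand molecule bring? `[CH:4]#[C:5]OCC` has a triple bond between C4 and C5. C4 is the terminal carbon and bears one hydrogen. C5 bears an ethoxy group through its oxygen atom. This molecule carries no formal charge.

Which end of one molecule bonds to which end of the other? C3, the methylene carbon, bonds to C4, the carbon with the hydrogen. N6, the nitrogen with the acetyl group, bonds to C5, the carbon with the ethoxy group.

What becomes of the bonds already there? No bond breaks outright. C3-N9 drops to a single bond. C4-C5 drops to a double bond.

What is new in the product? `CCO[C:5]1=[CH:4][CH2:3][N:9](C)[N:6]1C(C)=O` contains a five-membered ring with two neighbouring nitrogen atoms and one carbon-carbon double bond. Both nitrogen atoms are formally uncharged in it. C3 is now a methylene group between N9 and C4, and C5 carries the ethoxy group on the double bond, next to N6.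

Both barriers count from the separated molecules, at B3LYP-D3(BJ)/def2-SVP, with geometries and harmonic frequencies of that level, as ideal gases at 298.15 K and 1 atm each; in this class two molecules meet at the saddle point. A Gibbs free energy of activation adds to the electronic barrier the changes in zero-point energy, thermal enthalpy and, times minus the temperature, entropy. A correction of +13.4 kcal/mol leads from 5.0 kcal/mol in electronic energy to 18.4 kcal/mol in free energy. Two molecules become one unit at the saddle point, so free motion turns into vibration: the entropy term alone comes to +13.0 kcal/mol. 54 reactions of the class are counted: their median correction is +13.2 kcal/mol, and four of five run from +11.7 kcal/mol to +15.0 kcal/mol; here it lies inside that range. For a further reaction of the class: its electronic barrier plus 13.2 kcal/mol, margin 1.8 kcal/mol: enough in at least four of five counted reactions. This reaction's own sum, 18.2 kcal/mol, misses the computed 18.4 kcal/mol by 0.2 kcal/mol: inside the margin.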